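`c1c(c(-c2c3[c:3]([c:5]([cH:4]c(n3)C3CCN(C(C)(C)C)CC3)-[c:7]3[cH:6]cc(c[c:1]3[Cl:8])F)cc[n+]2[O-])c(Cl)cc1)Cl`
`C1C(C1)CN(c1c2cc[cH:14][c:16]([n:15]2[n:12]c1CC)-[c:17]1[cH:11]cc(c[c:18]1[Cl:9])OC)CC1CC1`

A: The moving part comes first: the bond C7-C5 in `c1c(c(-c2c3[c:3]([c:5]([cH:4]c(n3)C3CCN(C(C)(C)C)CC3)-[c:7]3[cH:6]cc(c[c:1]3[Cl:8])F)cc[n+]2[O-])c(Cl)cc1)Cl`, case A, and the bond C16-C17 in `C1C(C1)CN(c1c2cc[cH:14][c:16]([n:15]2[n:12]c1CC)-[c:17]1[cH:11]cc(c[c:18]1[Cl:9])OC)CC1CC1`, case B.

B: Each shows the passage of two linked aromatic rings through a common plane.

A: The drawings share a plan. At each axis one partner is a benzene ring with a single chlorine next to the bond, and the other partner is a fused pair of rings. Each benzene ring also carries a group opposite the axis, a fluorine in case A and a methoxy group in case B.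

B: The fused partners differ. In case A, C5 sits in a six-membered ring with one nitrogen, fused to a second six-membered ring that holds a nitrogen oxide and a dichlorophenyl group. The first ring also carries a piperidine with a tert-butyl group on its nitrogen. In case B, C16 sits in a six-membered ring fused to a five-membered ring. The fusion runs through N15, and N15 is bonded to N12. The five-membered ring carries an ethyl group and an amine with two cyclopropylmethyl arms.

A: Where do the numbers come from?

B: Both geometries and energies are those of OrbMol v2 (a neural network potential).

A: What stands around the first axis?

B: Of the four atoms beside the axis of case A, C1 bears a chlorine, C6 bears a hydrogen, C3 belongs to a fused ring and C4 bears a hydrogen. At the transition state C1 of case A faces C4 and C6 faces C3.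

A: And the angle between the rings on that path?

B: The twist of one ring against the other of case A reads 9° at the saddle point, against about 70° in the form it leaves and about 65° in the form it reaches. Where C1 of case A passes C4, Cl8···H4 closes to 2.25 Å at the transition state.

A: Now the second axis. Next to the axis of case B, N15 belongs to a fused ring, C14 bears a hydrogen, C18 bears a chlorine and C11 bears a hydrogen. At the transition state N15 of case B faces C11 and C14 faces C18.

B: Which angles describe that passage? The angle between the two ring planes of case B goes from about 65° in the form it leaves to 0° in the transition state and to about 60° in the form it reaches. The dihedral angle N15-C16-C17-C18 of case B is 180° in the transition state.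

A: Next come the contacts as the rings pass. Where N15 of case B passes C11, the nearest approach is N12···H11 at 1.94 Å. Where C14 of case B passes C18, the nearest approach is H14···Cl9 at 2.21 Å.

B: Then the axis itself and the angle at C17. At the transition state C16-C17 of case B comes to 1.50 Å; it is 1.48 Å in the form it leaves and 1.48 Å in the form it reaches. At the saddle point the angle C16-C17-C11 of case B comes to 121°; it is 120° in the form it leaves and 120° in the form it reaches.

A: That leaves the energies.

B: Counting starts at the starting minimum, in gas-phase electronic energy.

A: The two paths contain a saddle point 20.3 kcal/mol above the start for case A and a climb of 11.1 kcal/mol to the saddle point for case B.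

B: A single starting conformer stands behind each barrier.

A: The end minus the start of case A comes to 0.0 kcal/mol, and the two count as level.

B: The potential approximates ωB97M-V with def2-TZVPD.

A: End minus start of case B comes to 0.1 kcal/mol, and the two count as level.

B: Each molecule has a single located transition state here, and more may exist.

A: Set the two saddle points side by side.

B: Case A has the higher barrier, 9.2 kcal/mol above that of case B.

A: Look again at the drawings: a fluorine in one, a methoxy group in the other, and two different fused systems.

B: These are different molecules, so a gap in barrier need not come from the axis alone.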